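A: Start with the bonds. In `C=[C:5](C(C)=O)/[C:9](N)=[N:1]/C` the carbon C5 carries a methylene end, an acetyl group and the amidine carbon C9. C9 bears an amino group and is doubly bonded to N1, which holds a methyl group. To reach `C=[C:5](C(C)=O)[N:1](C)[C-:9]=[NH2+]`, C5-N1 forms and C9-C5 breaks.

B: So the vinyl carbon C5 is handed from C9 to its neighbour N1. And the C9-N1 bond?

A: C9-N1 drops to a single bond as drawn, and the bond from C9 to the amino nitrogen rises to a double bond. In the product C9 is left with N1 and the former amino nitrogen only, drawn with a negative formal charge on the carbon and a positive one on that nitrogen.

B: What do the reacting atoms look like at the saddle point?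

A: C5, C9 and N1 form a ring of three atoms there. The saddle point and the minima on both sides were optimised at B3LYP-D3(BJ)/def2-SVP; the other levels are single points on those geometries.

B: Then state the convention.

A: Gladly: what follows is electronic energy at B3LYP-D3(BJ)/def2-SVP in the gas phase wherever nothing else is named, with each barrier counted from the minimum at the reactant end of the path.

B: How high is the barrier, and how does its value depend on the level chosen? Shifts before values, please.

A: Taking the levels by name, set against B3LYP-D3(BJ)/def2-SVP, M06-2X/def2-TZVP//B3LYP-D3(BJ)/def2-SVP moves the barrier, counted from the minimum at the reactant end of the path, by 0.6 kcal/mol, which counts as about the same, both in electronic energy in the gas phase.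

B: And the remaining level?

A: There, set against B3LYP-D3(BJ)/def2-SVP, ωB97M-V/def2-TZVP//B3LYP-D3(BJ)/def2-SVP raises the barrier, counted from the minimum at the reactant end of the path, by 2.3 kcal/mol, both in electronic energy in the gas phase.

B: Now the barriers themselves, in that order of levels.

A: For this migration of C5, the barrier in electronic energy above the minimum at the reactant end of the path in the gas phase, always with the saddle point and the minima on both sides as optimised at B3LYP-D3(BJ)/def2-SVP, comes to 67.2 kcal/mol at B3LYP-D3(BJ)/def2-SVP, 67.8 kcal/mol at M06-2X/def2-TZVP and 69.5 kcal/mol at ωB97M-V/def2-TZVP.

B: The product is drawn with separated formal charges. Where does it lie relative to the reactant?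

A: At the geometry's own level the calculation finds a reaction energy of 28.8 kcal/mol in electronic energy between the minima at the two ends of the path at B3LYP-D3(BJ)/def2-SVP in the gas phase.

B: And the single points?

A: The next level yields a reaction energy of 27.5 kcal/mol in electronic energy between the minima at the two ends of the path at M06-2X/def2-TZVP//B3LYP-D3(BJ)/def2-SVP in the gas phase.

B: The third?

A: It returns a reaction energy of 27.5 kcal/mol in electronic energy between the minima at the two ends of the path at ωB97M-V/def2-TZVP//B3LYP-D3(BJ)/def2-SVP in the gas phase.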